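What can be said about this barrier before anything is computed for this molecule? To begin, only what the drawings say. The two reactants are `C[C:6](O)=[O:7]` and `C[C:3](N)=[CH2:2]`, and the product is `C[C@@:6]1(O)[O:7][C@:3](C)(N)[CH2:2]1`. In the acid, C6 carries a double bond to O7. In the other reactant, C3 carries the amino group and a double bond to the methylene carbon C2. The product holds a ring of four atoms, made of C6, O7, C3 and C2. To close it, C6-C2 forms and O7-C3 forms. C3-C2 drops to a single bond. C6-O7 drops to a single bond as well. So much for the drawings; they carry no height.

How high is the climb in this reaction itself? A convention has to be fixed for that: the level is ωB97M-V/def2-TZVP//B3LYP-D3(BJ)/def2-SVP in the gas phase and the energies are given in electronic energy, unless something else is named; a barrier is counted from the complex of the two partners. For this pair of reactants the calculation finds a 41.0 kcal/mol barrier in electronic energy above the complex of the two partners at ωB97M-V/def2-TZVP//B3LYP-D3(BJ)/def2-SVP in the gas phase. And where does the path end? The product side brings a reaction energy of 7.6 kcal/mol in electronic energy between the minima at the two ends of the path at ωB97M-V/def2-TZVP//B3LYP-D3(BJ)/def2-SVP in the gas phase.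

Now the sceptic's question: what was there to know beforehand? One needs a set of relatives, and one has to know what makes them relatives and how many were counted. What makes these reactions one class: C6-C2 and O7-C3 form, and C3-C2 and C6-O7 change their bond order; two reactant molecules; the RGD1 data set, computed anew at B3LYP-D3(BJ)/def2-SVP. Nothing else is shared by rule. The numbers of the class are counted over 40 of the reactions of this class from the RGD1 data set that we have computed anew, each with a path of our own that joins its two ends. The anchor taken from that set is a median barrier of the class of 58.0 kcal/mol in electronic energy above the complex of the two partners. How wide is the set toward the top? It reaches a 90th-percentile barrier of the class of 71.6 kcal/mol. The reaction energies of the set have their own middle value, a median reaction energy of the class of 8.9 kcal/mol in electronic energy.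

What does the card say for the present pair when the pair itself is kept out of the count? Here the class card's estimate of 58.7 kcal/mol for the barrier in electronic energy above the complex of the two partners at ωB97M-V/def2-TZVP//B3LYP-D3(BJ)/def2-SVP in the gas phase, made without this reaction, came out 17.7 kcal/mol too high. How good is such a figure across the counted set? The test gives a mean absolute error of 12.3 kcal/mol for the card's own estimate of the barrier in electronic energy (the median of the other members), each member left out in turn.

The lengths remain. How long are the two new bonds at the saddle points of the set? The spread is marked by a 90th-percentile C6-C2 length of 2.07 Å at the transition states of the class, and for the other bond by a 10th-percentile O7-C3 length of 1.93 Å and a 90th-percentile O7-C3 length of 2.36 Å. What follows from the card for the carbon-carbon contact? For it, the class card's estimate of 1.85 Å for C6-C2 at the transition state, made without this reaction, came out 0.12 Å too long. And for the oxygen-carbon contact? There the class card's estimate of 2.12 Å for O7-C3 at the transition state, made without this reaction, came out 0.15 Å too short. The optimised saddle point of this reaction has 1.73 Å for C6-C2 and 2.27 Å for O7-C3 at the transition state. Which of the two new bonds has come further? A measure is needed: the bond orders are of Wiberg's kind, in the IAO basis, at B3LYP-D3(BJ)/def2-SVP. By that measure, C6-C2 is further along than O7-C3 at the transition state.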